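Take the bonds that have to be made and broken in `C/[CH:7]=[N:6]\C[C@@H:2](C)[O:9]O>>C[C@@H:7]([N:6]1C[C@H:2]1C)[O:9]O`. A carbon-nitrogen bond forms, a carbon-oxygen bond forms, a carbon-oxygen bond breaks and a carbon-nitrogen double bond becomes a single bond: this pattern the step shares with the other members of its class, steps that start from one molecule, all from a public data set, all recomputed alike. The sorting looks at the changing bonds and at which of them share an atom, at nothing beyond in the molecule; the members hold up to 9 non-hydrogen atoms.

What do you have on the left? An open-chain imine with a hydroperoxy group on its chain. C7 is double-bonded to N6 and carries a methyl group and one hydrogen. From N6 a methylene group leads to C2, and C2 carries a methyl group, one hydrogen and the hydroperoxy group, bound through O9. The outer oxygen of that group, with its hydrogen, stays on O9. Which labelled atoms do you need to watch? Four of them: C2, N6, C7 and O9. Two bonds form here: C2-N6 and C7-O9. One bond breaks: C2-O9. C7-N6 drops to a single bond. Where are those four atoms at the saddle point? They form a ring of four atoms.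

And what do you get on the right? An aziridine: N6, the methylene carbon and C2 make up a three-membered ring. C2 now bears N6 in the place of O9, and N6 bears C7 outside the ring. C7 now bears the hydroperoxy group beside its methyl group and its hydrogen.

The geometries come from B3LYP-D3(BJ)/def2-SVP; the barriers, electronic energies in the gas phase, count from the minimum at the reactant end of the path. Between B3LYP/def2-SVP and B3LYP-D3(BJ)/def2-SVP this step's barrier moves by -1.0 kcal/mol: from 69.6 kcal/mol to 68.6 kcal/mol. The class's own record, 74 steps computed alike: a median move of -0.4 kcal/mol, eight of ten from -1.6 kcal/mol to +0.2 kcal/mol: this step lies inside that span. The class's median move is small, -0.4 kcal/mol, so it is the allowance that counts; what carries over to a next step computed alike is the barrier at B3LYP/def2-SVP plus the class's median, with an allowance of 1.2 kcal/mol, as an estimate of the barrier at B3LYP-D3(BJ)/def2-SVP: of the steps counted, eight of ten or more bear that out. Taken as it is, this step's barrier at B3LYP/def2-SVP misses the one at B3LYP-D3(BJ)/def2-SVP by 1.0 kcal/mol; with the median added the sum reads 69.2 kcal/mol and misses by 0.6 kcal/mol: within the allowance. This step belongs to the 74 steps counted.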